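The bonds that have to be made and broken, named by their atom labels, are read from this drawing: `Cl/[CH:3]=[CH:2]\[CH:1]=[CH2:7].C/[CH:9]=[CH:6]\C#N>>C[C@H:9]1[CH2:7][CH:1]=[CH:2][C@H:3](Cl)[C@H:6]1C#N`. The step drawn here, read from left to right, is a Diels-Alder reaction. The diene, `[CH2:7]=[CH:1]/[CH:2]=[CH:3]\Cl`, is an open chain of four carbons, C7, C1, C2 and C3, with double bonds at C7-C1 and C2-C3 and a single bond at C1-C2. C7 is a bare methylene end, and C3 carries a chlorine, drawn on the same side of the C2-C3 double bond as C1. The dienophile, `C/[CH:9]=[CH:6]\C#N`, has one double bond, C9-C6, with a methyl group on C9 and a cyano group on C6, and those two groups are drawn on the same side of it. The product, `C[C@H:9]1[CH2:7][CH:1]=[CH:2][C@H:3](Cl)[C@H:6]1C#N`, is one molecule with a ring of six carbons. C7-C9 forms and joins the methylene end to the carbon with the methyl group. C3-C6 forms and joins the carbon with the chlorine to the carbon with the cyano group. C7-C1, C2-C3 and C9-C6 each drop to a single bond, and C1-C2 rises to a double bond. C3, C6 and C9 are drawn as stereocentres in the product. A reaction energy here is the product side's energy less the reactant side's, taken between the separate, relaxed molecules of the two sides; geometries, harmonic frequencies and energies are all computed at B3LYP-D3(BJ)/def2-SVP in the gas phase; in this class two molecules become one. This step's reaction energy is -42.9 kcal/mol in electronic energy and -37.7 kcal/mol with zero-point energy: a correction of +5.2 kcal/mol. Every vibration keeps some energy even at absolute zero, its zero-point energy; one molecule made from two has more vibrations than the two had together. Class aside, over 22,029 computed steps in which two molecules become one, none larger than 28 non-hydrogen atoms, +4.5 kcal/mol is the median correction, and from +3.4 kcal/mol to +5.6 kcal/mol lie four in five; so a step of no known class is estimated by its electronic reaction energy plus 4.5 kcal/mol, with 1.1 kcal/mol as the margin. That margin comes from the classes counted, most of them cycloadditions, and holds less often outside them. In this one class 4,083 steps are counted: median correction +5.1 kcal/mol, four fifths of them between +3.6 kcal/mol and +5.6 kcal/mol; the step told here stands inside that range. For a further step of the class: add 5.1 kcal/mol to its electronic reaction energy to obtain the one with zero-point energy; margin 1.5 kcal/mol (how far that range reaches from its median); such a margin covers the correction alone and says nothing of how accurate either reaction energy is. For this step the count of molecules alone leads to -38.4 kcal/mol, the calculation to -37.7 kcal/mol: a gap of 0.7 kcal/mol, inside the count's margin of 1.1 kcal/mol. The class's rule, worked likewise: -42.9 kcal/mol plus 5.1 kcal/mol gives -37.8 kcal/mol, 0.1 kcal/mol from the computed -37.7 kcal/mol, inside the class's margin of 1.5 kcal/mol; the nearer estimate is the class's.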